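Which way round does this aryl azide add across one vinyl arm of divinyl ketone, and how high is the barrier each way?

Let us start with the drawings and leave the energies for later. The azide is `Fc1cccc([N:6]=[N+:8]=[N-:2])c1`: N6 carries the fluorophenyl ring, N8 stands in the middle of the chain, and N2 is the terminal nitrogen, with nothing attached beyond it. The ketone is `C=CC(=O)[CH:7]=[CH2:1]`: C7 sits right next to the carbonyl group, and C1 is the methylene end of the same double bond. The other vinyl arm stays untouched on both sides of the reaction.

The two ends of the azide chain can meet the two ends of that double bond in two ways, and either way a five-membered ring closes. One way joins N6 to C1 and N2 to C7: `Fc1cccc([N:6]=[N+:8]=[N-:2])c1.C=CC(=O)[CH:7]=[CH2:1]>>C=CC(=O)[C@H:7]1[N:2]=[N:8][N:6](c2cccc(F)c2)[CH2:1]1`. C7, the carbon with the carbonyl group on it, ends up bonded to the terminal nitrogen, and this is the substituted carbon at terminal nitrogen path. The other way joins N6 to C7 and N2 to C1: `Fc1cccc([N:6]=[N+:8]=[N-:2])c1.C=CC(=O)[CH:7]=[CH2:1]>>C=CC(=O)[C@@H:7]1[N:6](c2cccc(F)c2)[N:8]=[N:2][CH2:1]1`. Here C7 ends up bonded to N6, the nitrogen with the ring on it, and this is the substituted carbon at substituted nitrogen path. On both paths C1-C7 drops to a single bond, and N6-N8 drops to a single bond as well.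

What would one look for in these structures? The forecaster mistook N2 for the nucleophilic end of the azide and N6 for its electrophilic end, though in an azide the substituted nitrogen is the nucleophilic end and the terminal nitrogen the electrophilic one. The forecaster thought that C1 would be the electrophilic carbon of the double bond. From that mistaken picture of the azide, the forecaster argued that N2 should go to C1 and that N6 should go to C7. On the same premise, the forecaster judged that the opposite pairing would be mismatched. The forecaster expected that the substituted carbon at substituted nitrogen path would have the lower barrier.

The level is ωB97M-V/def2-TZVP//B3LYP-D3(BJ)/def2-SVP in the gas phase, the energies are given in electronic energy and a barrier is counted from the separated molecules, unless something else is named. On the barriers of the two paths, the blind forecast that the substituted carbon at substituted nitrogen path would have the lower barrier does not hold: the barrier in electronic energy above the separated molecules at ωB97M-V/def2-TZVP//B3LYP-D3(BJ)/def2-SVP in the gas phase on the substituted carbon at substituted nitrogen path, 15.9 kcal/mol, and that on the substituted carbon at terminal nitrogen path, 15.0 kcal/mol, are about the same.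

Now let us walk along each path to its transition state. At each one the reacting atoms form a ring of five atoms, and the arrangement is s-cis: the oxygen of the non-reacting carbonyl group on C7 lies on the same side of its bond to C7 as the double bond C1-C7.

How far has each new bond come at that point? Charges are IAO charges and bond orders are Wiberg bond orders in the IAO basis, at B3LYP-D3(BJ)/def2-SVP. Take the path that joins N6 to C1: N6-C1 has made 39% of its change in bond order at the transition state of the substituted carbon at terminal nitrogen path, and N2-C7 has made 31% of its change in bond order. Now take the path that joins N6 to C7: N6-C7 has made 29% of its change in bond order at the transition state of the substituted carbon at substituted nitrogen path, and N2-C1 has made 47% of its change in bond order. Comparing those two bonds, N2-C1 is further along than N6-C7 at the transition state of the substituted carbon at substituted nitrogen path. Placing both saddle points along their reaction coordinates, the transition state is early in both paths.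

With both transition states in view, we can set the two barriers side by side: the barrier in electronic energy above the separated molecules at ωB97M-V/def2-TZVP//B3LYP-D3(BJ)/def2-SVP in the gas phase of the substituted carbon at terminal nitrogen path and that of the substituted carbon at substituted nitrogen path lie 0.9 kcal/mol apart, which counts as about the same. The substituted carbon at terminal nitrogen path and the substituted carbon at substituted nitrogen path lie too close to name a winner.

What do the two transition states show at the ends of the azide chain? At the nitrogen with the ring on it, the charge on N6 at the transition state of the substituted carbon at substituted nitrogen path, -0.18 e, is more negative than that at the transition state of the substituted carbon at terminal nitrogen path, -0.15 e. At the terminal nitrogen, the charge on N2 at the transition state of the substituted carbon at substituted nitrogen path, -0.13 e, and that at the transition state of the substituted carbon at terminal nitrogen path, -0.13 e, are about the same.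

Look as well at where each path arrives. The products are `C=CC(=O)[C@@H:7]1[CH2:1][N:6](c2cccc(F)c2)[N:8]=[N:2]1` and `C=CC(=O)[C@H:7]1[CH2:1][N:2]=[N:8][N:6]1c1cccc(F)c1`, and each ring carries the carbonyl group and its vinyl arm on C7. For these two products, the reaction energy in electronic energy between the separate, relaxed molecules of the two sides at ωB97M-V/def2-TZVP//B3LYP-D3(BJ)/def2-SVP in the gas phase on the substituted carbon at substituted nitrogen path, -30.8 kcal/mol, and that on the substituted carbon at terminal nitrogen path, -31.0 kcal/mol, are about the same.

Finally, the barrier in electronic energy above the separated molecules at B3LYP-D3(BJ)/def2-SVP in the gas phase on the substituted carbon at substituted nitrogen path, 9.7 kcal/mol, and that on the substituted carbon at terminal nitrogen path, 9.2 kcal/mol, are about the same.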